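In `C=CC[N:1]=[N+:2]=[N-:7].c1cc(C[C:9]#[CH:8])co1>>C=CC[n:1]1[n:2][n:7][c:9](Cc2ccoc2)[cH:8]1`, an allyl group sits on N1, one end of the azide. The other end, N7, carries a formal negative charge and no substituent, and the central atom N2 carries a formal positive charge. On the alkyne, C8 bears a hydrogen, and C9 bears a methylene group that links it to a furan ring, at a ring carbon one atom removed from the oxygen. The step drawn here, read from left to right, is a 1,3-dipolar cycloaddition of an azide to an alkyne. Two bonds form: N1-C8 joins the allyl-bearing nitrogen to the hydrogen-bearing alkyne carbon, and N7-C9 joins the unsubstituted azide end to the carbon with the methylene group. The product is a triazole, a five-membered ring of three nitrogens and two carbons. C8 lies between the two substituted ring atoms, N1 and C9. C8-C9, drawn as a triple bond in the alkyne, and N2-N7 both become bonds inside this ring. The zero of every barrier is the separated molecules; all barriers rest on electronic energies from B3LYP-D3(BJ)/def2-SVP; the geometries are those optimised in the gas phase, and a solvent model enters by single-point energies on them. This step has a barrier of 13.3 kcal/mol in the gas phase and one of 15.3 kcal/mol in a conductor-like polarizable continuum model of acetonitrile; that makes a shift of +2.0 kcal/mol. Taking the 486 counted steps of the class together, a median shift of +2.0 kcal/mol is found, and a span of +1.0 kcal/mol to +3.1 kcal/mol for eight of ten; this step, itself counted, lies within that span. If a further step of this class is in question, the class's rule gives that step's barrier in the conductor-like model of acetonitrile as the one in the gas phase plus 2.0 kcal/mol; the margin that goes with the estimate is 1.1 kcal/mol, the span's greatest distance from the median; the margin is as wide as the shift scatters in the class and says nothing of a model's accuracy; more than half of the median shift is margin here (1.1 kcal/mol of 2.0 kcal/mol): the direction carries to a further step, the size much less so. For the step at hand, 13.3 kcal/mol plus 2.0 kcal/mol gives 15.3 kcal/mol, the very value computed in the conductor-like model of acetonitrile, to the tenth; the barrier in the gas phase, left as it is, lies 2.0 kcal/mol from the value computed in the conductor-like model of acetonitrile.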